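The first partner, `CON(C)[CH:2]=[O:4]`, is a formamide: its formyl carbon C2 carries one hydrogen, the double-bonded oxygen O4 and a nitrogen, and that nitrogen bears a methyl group and a methoxy group. The second partner, `[CH2:9]=O`, is formaldehyde, whose carbon C9 carries two hydrogens, one of them H9, and its own carbonyl oxygen. In the product `CON(C)[CH2:2][O:4][CH:9]=O` the former H9 sits on C2, and O4 links C2 to C9, which keeps its carbonyl oxygen and is now a formate carbon. Read from the drawings, C2-H9 forms, C9-O4 forms, C9-H9 breaks, and C2-O4 drops to a single bond. The reacting atoms C2, H9, C9 and O4 form a ring of four atoms at the transition state.

No metal and no base is drawn beside the two carbonyl compounds. The forecaster reasoned that donation from the amide nitrogen would make O4 a good nucleophile toward C9. The forecaster thought that the same donation would make C2 a poor acceptor for the migrating hydrogen. It reasoned that C9 would give up H9 readily only once the new bond to O4 had made it partly tetrahedral, so the carbon-oxygen bond was expected to develop before the carbon-hydrogen bond of formaldehyde gave way. A separate charged intermediate was expected to be unstable without a surrounding medium, so the path should run in a single stage. The forecaster pictured the migrating hydrogen as roughly shared at the top, so the transition state should lie midway. With a four-centre core, no catalyst and a reluctant acceptor, the barrier was expected to be high, and the forecaster put a figure on it.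

Following the path needs two conventions. For the energies, unless something else is named, an energy here is an electronic energy at B3LYP-D3(BJ)/def2-SVP in the gas phase, and a barrier is counted from the complex of the two partners. For the electronic descriptors, the charges are IAO charges and the bond orders are of Wiberg's kind, in the IAO basis.

The place to look on the reactant side is the contact between O4 and C9, together with the position of H9 between its two carbons: 23% into the stretch of the path in which the bonds change, the electronic energy at B3LYP-D3(BJ)/def2-SVP in the gas phase stands at 32.1 kcal/mol above the complex of the two partners; C2-H9 is 1.99 Å long (bond order 0.02), C9-O4 is 1.79 Å long (0.32), C9-H9 is 1.13 Å long (0.87). The next thing to watch is the hydrogen itself, at the top of the profile. There, 52% into that stretch the energy stands at 54.1 kcal/mol; C2-H9 is 1.53 Å long (bond order 0.33), C9-O4 is 1.58 Å long (0.65), C9-H9 is 1.37 Å long (0.48). On the location of this point, the blind forecast that the transition state would be central holds: judged by how far the bond changes have come, the transition state is central.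

How do the two bonds to H9 behave relative to one another? In the calculation, along the path C9-H9 and C2-H9 change together. Regarding the sequence of the carbon-oxygen bond and the bond that H9 leaves, the blind forecast that C9-O4 would change before C9-H9 along the path has the numbers leaning in its favour: they put C9-O4 ahead, though not by enough on every measure for a firm call. The forecast that the path would run in one stage holds: along the path the bonds change in one stage.

What remains is the height of the climb. The path's own top corresponds to a barrier of 54.1 kcal/mol in electronic energy above the complex of the two partners at B3LYP-D3(BJ)/def2-SVP in the gas phase. A single-point energy on the same geometries yields a barrier of 56.4 kcal/mol in electronic energy above the complex of the two partners at ωB97M-V/def2-TZVP//B3LYP-D3(BJ)/def2-SVP in the gas phase. As to the height, the blind forecast of 36.0 kcal/mol for the barrier in electronic energy above the complex of the two partners at B3LYP-D3(BJ)/def2-SVP in the gas phase came out 18.1 kcal/mol too low.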